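The bonds to be made and broken in `O=[CH:4][NH:8][C:5](=O)[NH2:7]>>[H][H].O=[C:5]=[NH:7].O=[C:4]=[NH:8]` are four: C4-H4, C5-N8 and N7-H7 break, and H7-H4 forms. The reactant `[NH2:7][C:5](=O)[NH:8][CH:4]=O` is an open chain with two carbonyl carbons bridged by a nitrogen. C4 is the formyl carbon and bears H4. N8 carries one hydrogen and links C4 to C5. C5 also bears N7, the terminal nitrogen, which carries H7 and one other hydrogen. The hydrogen on N8 and the other hydrogen on N7 stay in place, and each carbon keeps its oxygen. N8-C4 rises to a double bond, and N7-C5 rises to a double bond. The chain is cut at C5-N8, so one molecule gives three. C4 and N8 end in `O=[C:4]=[NH:8]`, C5 and N7 end in `O=[C:5]=[NH:7]`, and H4 and H7 leave as `[H][H]`. H4 and H7 start on atoms three bonds apart, at the two ends of the chain. At the saddle point the reacting atoms form a ring of six atoms: C4, N8, C5, N7, H7 and H4.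

The saddle point and the minima on both sides were optimised at B3LYP-D3(BJ)/def2-SVP, and every other level is a single point on those geometries. Three questions are open. How high does this saddle point stand over the reactant minimum? By how much does that figure differ from level to level? What energy separates the two end minima? What follows is electronic energy at B3LYP-D3(BJ)/def2-SVP in the gas phase wherever nothing else is named, with each barrier counted from the minimum at the reactant end of the path.

The shifts come ahead of the barriers themselves. At B3LYP-D3(BJ)/def2-SVP, in electronic energy, the D3(BJ) dispersion term moves the barrier, counted from the minimum at the reactant end of the path, by 0.7 kcal/mol, which counts as about the same. The next two levels differ from the geometry's own in functional and in basis set alike. For the first of them, in electronic energy in the gas phase, the change from B3LYP-D3(BJ)/def2-SVP to M06-2X/def2-TZVP//B3LYP-D3(BJ)/def2-SVP raises the barrier, counted from the minimum at the reactant end of the path, by 5.7 kcal/mol. For the second, in electronic energy in the gas phase, the change from B3LYP-D3(BJ)/def2-SVP to ωB97M-V/def2-TZVP//B3LYP-D3(BJ)/def2-SVP raises the barrier, counted from the minimum at the reactant end of the path, by 5.4 kcal/mol.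

The barriers themselves come in the same order of levels, headed by the geometry's own. On the geometries optimised at B3LYP-D3(BJ)/def2-SVP, the saddle point's and those of the minima on both sides, the barrier in electronic energy above the minimum at the reactant end of the path in the gas phase comes to 78.8 kcal/mol at B3LYP-D3(BJ)/def2-SVP, 79.5 kcal/mol at B3LYP/def2-SVP, 84.4 kcal/mol at M06-2X/def2-TZVP and 84.2 kcal/mol at ωB97M-V/def2-TZVP.

Now the reaction energies, in that order again. The step from one molecule to three comes with a reaction energy of 39.6 kcal/mol in electronic energy between the minima at the two ends of the path at B3LYP-D3(BJ)/def2-SVP in the gas phase. Next comes a reaction energy of 37.6 kcal/mol in electronic energy between the minima at the two ends of the path at B3LYP/def2-SVP//B3LYP-D3(BJ)/def2-SVP in the gas phase. Then comes a reaction energy of 38.0 kcal/mol in electronic energy between the minima at the two ends of the path at M06-2X/def2-TZVP//B3LYP-D3(BJ)/def2-SVP in the gas phase. The series closes with a reaction energy of 38.5 kcal/mol in electronic energy between the minima at the two ends of the path at ωB97M-V/def2-TZVP//B3LYP-D3(BJ)/def2-SVP in the gas phase.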